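Two bonds are at stake in `COc1ccccc1[N+:6]([BH3-:5])=[CH2:1]>>COc1ccccc1[N:6]([BH2:5])[CH3:1]`: B5-H5 breaks and H5-C1 forms. On the left, N6 carries a formal positive charge and B5 a formal negative charge, and C1 is a methylene end joined to N6 by a double bond. On the right both formal charges are gone, C1-N6 drops to a single bond, and C1 has become a methyl group. N6 keeps its aryl ring, whose methoxy group stands next to the ring carbon bearing N6.

The step drawn here, read from left to right, is a hydride shift from boron to carbon in the Lewis adduct of a borane and an imine. The step starts from the Lewis adduct of the borane and the imine, and the B-N bond stays; the saddle point and the path are computed here for that adduct alone, in the gas phase.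

How high is the saddle point above the reactant `[BH3-:5][N+:6](=[CH2:1])c1ccccc1OC`? And how many numbers can carry the name of barrier for that one saddle point? One convention comes first: unless something else is named, an energy here is an electronic energy at ωB97M-V/def2-TZVP on geometries from B3LYP-D3(BJ)/def2-SVP in the gas phase and a barrier is counted from the reactant at its lowest located minimum. The passage of H5 from B5 to C1 faces a 27.2 kcal/mol barrier at ωB97M-V/def2-TZVP//B3LYP-D3(BJ)/def2-SVP in the gas phase, in electronic energy, above the reactant at its lowest located minimum.

What happens to that figure when the kind of energy changes? Zero-point energy is the vibrational energy a molecule retains in its lowest vibrational state. With this term included, the same saddle point shows a 25.7 kcal/mol barrier at ωB97M-V/def2-TZVP//B3LYP-D3(BJ)/def2-SVP in the gas phase, in electronic energy with zero-point energy, above the reactant at its lowest located minimum. Going from electronic energy to electronic energy with zero-point energy at B3LYP-D3(BJ)/def2-SVP in the gas phase lowers the barrier, counted from the reactant at its lowest located minimum, by 1.5 kcal/mol. Enthalpy comes next, with a 25.6 kcal/mol barrier at ωB97M-V/def2-TZVP//B3LYP-D3(BJ)/def2-SVP in the gas phase, in enthalpy, above the reactant at its lowest located minimum. Going from electronic energy to enthalpy at B3LYP-D3(BJ)/def2-SVP in the gas phase lowers the barrier, counted from the reactant at its lowest located minimum, by 1.6 kcal/mol. Free energy brings a 26.0 kcal/mol barrier at ωB97M-V/def2-TZVP//B3LYP-D3(BJ)/def2-SVP in the gas phase, in free energy (harmonic, 1 atm), above the reactant at its lowest located minimum. The treatment of the low modes yields a 25.9 kcal/mol barrier at ωB97M-V/def2-TZVP//B3LYP-D3(BJ)/def2-SVP in the gas phase, in free energy (low modes after Grimme, 1 atm), above the reactant at its lowest located minimum. The other standard state gives a 26.0 kcal/mol barrier at ωB97M-V/def2-TZVP//B3LYP-D3(BJ)/def2-SVP in the gas phase, in free energy (harmonic, 1 M), above the reactant at its lowest located minimum. Combined with the low-mode treatment, it gives a 25.9 kcal/mol barrier at ωB97M-V/def2-TZVP//B3LYP-D3(BJ)/def2-SVP in the gas phase, in free energy (low modes after Grimme, 1 M), above the reactant at its lowest located minimum.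

Where does the count begin? The step has one reactant, so there are no separate partners to start from. The path itself ends on a minimum at the reactant side, a starting point of its own. Counted from there, the saddle point has a 27.2 kcal/mol barrier at ωB97M-V/def2-TZVP//B3LYP-D3(BJ)/def2-SVP in the gas phase, in electronic energy, above the minimum at the reactant end of the path.

Where does the step lead? It ends at `[BH2:5][N:6]([CH3:1])c1ccccc1OC`, with the methyl group on N6 and B5 still bonded to N6.

The step has a -32.3 kcal/mol reaction energy at ωB97M-V/def2-TZVP//B3LYP-D3(BJ)/def2-SVP in the gas phase, in electronic energy, between the minima at the two ends of the path. It also has a -31.8 kcal/mol reaction energy at B3LYP-D3(BJ)/def2-SVP in the gas phase, in electronic energy, between the minima at the two ends of the path.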